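At the reactant end of the path, before any bond has started to change, there are two molecules, a ketene and an alkyne. The reaction as drawn is `C[C:6](C)=[C:9]=O.C[C:8]#[C:2]Br>>C[C:6]1(C)[C:9](=O)[C:2](Br)=[C:8]1C`. The step drawn here, read from left to right, is a [2+2] cycloaddition of a ketene with an alkyne to a cyclobutenone.

Take the ketene, `C[C:6](C)=[C:9]=O`. Its carbon chain is short: C6 carries two methyl groups and is double-bonded to C9, and C9 is double-bonded in turn to the oxygen. C9 therefore stands between two double bonds and bears no other group. The alkyne, `C[C:8]#[C:2]Br`, has a carbon-carbon triple bond between C8 and C2. C8 carries one methyl group, and C2 carries the bromine. None of the four reacting atoms bears a hydrogen, so every group that matters to the drawing is a methyl group, the bromine or the oxygen.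

Now read across the arrow to the product, `C[C:6]1(C)[C:9](=O)[C:2](Br)=[C:8]1C`. Two bonds form. C6-C8 joins the dimethyl-substituted carbon of the ketene to the methyl-bearing carbon of the alkyne. C9-C2 joins the carbonyl carbon to the bromine-bearing carbon. No bond breaks as drawn, but two bonds change their drawn order. C6-C9 drops to a single bond, and C2-C8 drops from a triple to a double bond.

The four atoms C6, C9, C2 and C8 now make up a four-membered ring, taken in that order around the ring. In this ring, C6 is bonded to four carbons: its two methyl groups, C9 and C8. C9 keeps its double bond to the oxygen and is now the ring's carbonyl carbon, bonded to C6 and C2. C2 keeps the bromine and stands next to the carbonyl carbon. C8 keeps its methyl group and stands next to C6. The double bond of the ring lies between the bromine-bearing carbon and the methyl-bearing carbon.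

The question for this step is where, between these two ends, its saddle point lies, and how the two forming bonds stand there.

At B3LYP-D3(BJ)/def2-SVP in the gas phase: electronic energies, counted from the complex of the two partners; a bond's progress is the share made of its change in Wiberg bond order between the path's two ends. 24.2 kcal/mol up to the saddle point, -48.8 kcal/mol from end to end of the path. The saddle point in numbers: C6-C8 2.92 Å (bond order 0.12) and C9-C2 1.83 Å (bond order 0.47). At the saddle point the two forming bonds have come 29% of their way on the mean; its class, 39 steps computed alike, has a median of 42%, with eight of ten from 29% to 46%: this step lies at the lower edge of that span, within a point of its end. Up to a reaction energy of -40.0 kcal/mol, their median, these steps make up the more downhill half, with saddle points at a median of 36%; the other half at 45%: in this class the bonds have come less far at the saddle points of the more downhill steps; this step is of the more downhill half. Beside two other classes computed alike, from the most downhill on, each with its median reaction energy and the median of how far the bonds have come at its saddle points: this step's class, 39 steps: -40.0 kcal/mol, 42%; a 1,3-dipolar cycloaddition of a nitrile oxide to a carbonyl group, 50 steps: -28.4 kcal/mol, 30%; an ester pyrolysis (syn elimination of an acid from a carboxylic or carbonic ester), 208 steps: +8.8 kcal/mol, 53%. In 0 of every 100 steps of this step's class the bond that stands in C6-C8's place is further along at the saddle point than the one in C9-C2's, in 97 the other way round; in 3 the two are level or no call can be made; in this step C9-C2 is the further along. Within 13 points of the median of this step's class: there lie eight of ten or more of its steps, and so much a next step of the class has to allow for; less far the more downhill that next step is.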